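`Cl[c:4]1o[cH:9][cH:7][cH:2]1.C1COC([CH:5]=[O:8])O1>>Cl[C@@:4]12O[C@@H:9]([CH:7]=[CH:2]1)[C@@H:5](C1OCCO1)[O:8]2`

`Cl[c:4]1o[cH:9][cH:7][cH:2]1.CC(=O)OC[CH:5]=[O:8]>>CC(=O)OC[C@@H:5]1[C@H:9]2O[C@:4](Cl)([CH:2]=[CH:7]2)[O:8]1`

As drawn, from left to right, either reaction is a hetero-Diels-Alder reaction of a diene with a heterodienophile.

The diene is the same in the 1,3-dioxolan-2-yl member and the acetoxymethyl member: a furan with chlorine on C4, the ring carbons running C4, C2, C7, C9, and the ring oxygen joining C9 back to C4. The heterodienophile in each is an aldehyde, with C5 double-bonded to O8. Two bonds form in both reactions: C9-C5 and C4-O8. No bond breaks outright. C2-C4, C9-C7 and C5-O8 each drop to a single bond, and C7-C2 rises to a double bond. The one group that differs stands on C5, an atom that gains a bond. In the 1,3-dioxolan-2-yl member it is a five-membered ring of two oxygens and three carbons, joined to C5 through the carbon between its oxygens. In the acetoxymethyl member it is a methylene carrying the oxygen of an acetate ester, with the methylene carbon joined to C5. Each product is a bridged bicycle with bridgeheads C4 and C9: the furan oxygen forms one bridge, C2 and C7 a second, O8 and C5 a third. Chlorine remains on C4, and the varied group remains on C5.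

No lower barrier is named where the two lie within 1.0 kcal/mol; for either member a barrier is the height above the separated molecules; all barriers here are electronic energies in the gas phase; one set of geometries, from B3LYP-D3(BJ)/def2-SVP, serves both levels.

At B3LYP-D3(BJ)/def2-SVP one finds a barrier of 14.6 kcal/mol for the 1,3-dioxolan-2-yl member and of 18.6 kcal/mol for the acetoxymethyl member: the two lie 4.0 kcal/mol apart, and the 1,3-dioxolan-2-yl member has the lower barrier.

The 1,3-dioxolan-2-yl member's barrier stands at 17.6 kcal/mol and the acetoxymethyl member's at 21.0 kcal/mol at ωB97M-V/def2-TZVP, a gap of 3.4 kcal/mol with the 1,3-dioxolan-2-yl member as the lower.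

With the change of level the 1,3-dioxolan-2-yl member's barrier moves by +3.0 kcal/mol and the acetoxymethyl member's by +2.4 kcal/mol; the gap between the two, counted as the acetoxymethyl member's barrier less the 1,3-dioxolan-2-yl member's, changes from +4.0 kcal/mol to +3.4 kcal/mol, by 0.6 kcal/mol.

Across 1,481 counted pairs of 1,344 reactions in this class, a gap moves by 0.5 kcal/mol in the median where a barrier moves by 5.6 kcal/mol (sizes alone), and by 1.1 kcal/mol or less in eight pairs of ten; the order that is called at B3LYP-D3(BJ)/def2-SVP, in 1,091 pairs, stands at ωB97M-V/def2-TZVP in 994, is turned round in 2 and is too close to call in 95; this pair is one of those counted.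

When a further pair of the class is taken up, what the gap is at B3LYP-D3(BJ)/def2-SVP serves as the estimate at ωB97M-V/def2-TZVP, and eight of ten stay within 1.1 kcal/mol of that; against a gap's 0.5 kcal/mol, a barrier's own median move is 5.6 kcal/mol: twice as much or more; these numbers are on the change of level alone, not on how true either level is.

For this pair the gap's move is 0.6 kcal/mol: within the 1.1 kcal/mol that covers eight cases of ten; the order of the two holds, with the 1,3-dioxolan-2-yl member the lower at B3LYP-D3(BJ)/def2-SVP as at ωB97M-V/def2-TZVP.

How often such an estimate holds was counted on some computed cases of the class; for further cases it may hold less often.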